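A: Here is the cyclobutyl member as drawn: `C1CC([C:8](=[O:9])[SiH3:4])C1>>C1CC([C:8][O:9][SiH3:4])C1`. C8 carries the carbonyl oxygen O9, the silyl group through Si4, and the cyclobutyl group. That ring has four atoms, all of them carbon.

B: And the other member?

A: The same step with an oxazol-2-yl group on C8: `c1coc([C:8](=[O:9])[SiH3:4])n1>>c1coc([C:8][O:9][SiH3:4])n1`. This ring has five atoms. The ring carbon bonded to C8 stands between the ring nitrogen and the ring oxygen.

B: Which bonds change as drawn?

A: Silicon moves from carbon to oxygen. Si4-O9 forms, Si4-C8 breaks, and C8-O9 drops to a single bond.

B: Where does the varied group sit relative to those bonds?

A: Directly on C8, an atom that loses its bond to Si4. Both other reacting atoms, O9 and Si4, are one bond away from C8 in the reactant.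

B: Then two questions. What does the exchange of groups do to the barrier? And how far has each bond come at each transition state?

A: One convention for the energies: energies are given in electronic energy at ωB97M-V/def2-TZVP//B3LYP-D3(BJ)/def2-SVP in the gas phase, unless something else is named, and a barrier is counted from the reactant at its lowest located minimum. In the calculation, going from the oxazol-2-yl member to the cyclobutyl member lowers the barrier in electronic energy above the reactant at its lowest located minimum at ωB97M-V/def2-TZVP//B3LYP-D3(BJ)/def2-SVP in the gas phase by 3.8 kcal/mol, from 33.5 kcal/mol to 29.7 kcal/mol.

B: Now the transition states. The varied group stands on C8, and Si4-C8 is the bond to ask about here. How far has it come?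

A: For this comparison, by bond order is meant the Wiberg bond order in the IAO basis, by charge the IAO charge, at B3LYP-D3(BJ)/def2-SVP. On the breaking bond, the share of its change in bond order that Si4-C8 has made at the transition state of the oxazol-2-yl member, 43%, is smaller than that at the transition state of the cyclobutyl member, 56%.

B: And the forming bond, Si4-O9?

A: At that bond, the share of its change in bond order that Si4-O9 has made at the transition state of the oxazol-2-yl member, 55%, is smaller than that at the transition state of the cyclobutyl member, 68%.

B: Where does each saddle point stand on its path?

A: Member by member, the transition state of the oxazol-2-yl member is central, and the transition state of the cyclobutyl member is late.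

B: What charges sit on the three reacting atoms?

A: Starting with silicon, the charge on Si4 at the transition state of the oxazol-2-yl member, 0.81 e, and that at the transition state of the cyclobutyl member, 0.81 e, are about the same. At the carbon, the charge on C8 at the transition state of the oxazol-2-yl member, 0.01 e, is more negative than that at the transition state of the cyclobutyl member, 0.05 e. At the oxygen, the charge on O9 at the transition state of the cyclobutyl member, -0.47 e, is more negative than that at the transition state of the oxazol-2-yl member, -0.44 e.

B: Where does the step end?

A: For the finished step, the reaction energy in electronic energy between the separate, relaxed molecules of the two sides at ωB97M-V/def2-TZVP//B3LYP-D3(BJ)/def2-SVP in the gas phase for the oxazol-2-yl member, 28.7 kcal/mol, and that for the cyclobutyl member, 28.1 kcal/mol, are about the same.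

B: What do the barriers look like at the level of the geometries?

A: Computed there, the barrier in electronic energy above the reactant at its lowest located minimum at B3LYP-D3(BJ)/def2-SVP in the gas phase for the cyclobutyl member, 37.0 kcal/mol, is lower than that for the oxazol-2-yl member, 39.4 kcal/mol.

B: Does the progress of Si4-C8 go along with the barrier here?

A: In this pair the lower barrier in electronic energy above the reactant at its lowest located minimum at ωB97M-V/def2-TZVP//B3LYP-D3(BJ)/def2-SVP in the gas phase goes with the larger share of its change in bond order that Si4-C8 has made at the transition state.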